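Faced with `C[N:7](C)Cc1c(F)c(F)c(F)c(F)c1F.N#C[CH2:2][Br:1]>>C[N+:7](C)(Cc1c(F)c(F)c(F)c(F)c1F)[CH2:2]C#N.[Br-:1]`, the forecaster pictured N7 attacking C2 with bromide leaving. As drawn, from left to right, this step is a Menshutkin reaction (an amine with an alkyl halide). Partner A is `C[N:7](C)Cc1c(F)c(F)c(F)c(F)c1F`, which bears N7, and partner B is `N#C[CH2:2][Br:1]`, which bears Br1 and C2.

I read the drawing before anything else. N7 carries two methyl groups and a methylene that leads to a ring with five fluorine atoms. C2 stands between the cyano group and Br1. N7-C2 forms. C2-Br1 breaks. The nitrogen ends up with four carbon neighbours and a positive charge, and bromide leaves as an anion. That much I can see for myself.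

Now the forecaster's case for the barrier. The forecaster reasoned that the fluorine atoms would pull density through the methylene and make N7 a weaker nucleophile. That should push the barrier up a little. The cyano group should do the opposite, drawing density from C2 and helping the attack there. Bromide should be a good leaving group. The forecaster assumed that a polar continuum would favour the ionic product and the transition state over the neutral pair. It concluded that these effects would net out to a single figure for the climb from the complex.

On the geometry the forecaster reasoned that a neutral amine attacking a primary carbon next to a cyano group should give a fairly symmetric transition state. It expected C2-Br1 to be clearly stretched. It expected N7-C2 to be still long. The forecaster concluded that the transition state would be central.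

So much for the forecast. I turn to the calculation and take its numbers one at a time.

What kind of path is it? Along the path the bonds change in one stage. The saddle point between the two ends carries a single imaginary frequency of 438i cm-1.

I take the bond to bromine now. The calculation has C2-Br1 measuring 1.98 Å at the reactant end of the path and C2-Br1 measuring 2.44 Å at the transition state. The forecast of 2.45 Å for C2-Br1 was 0.01 Å too long, which counts as a hit.

The new bond is next. The optimised structures have N7-C2 measuring 1.51 Å at the product end of the path and N7-C2 measuring 2.22 Å at the transition state. The forecast of 2.10 Å for N7-C2 was 0.12 Å too short, which counts as a hit.

Next I want charges and bond orders. Bond orders are Wiberg bond orders in the IAO basis and charges are IAO charges, at B3LYP-D3(BJ)/ma-def2-SVP (with p functions on hydrogen). On N7 I find -0.25 e on N7 at the reactant end of the path and -0.11 e on N7 at the transition state. On Br1 I find -0.05 e on Br1 at the reactant end of the path and -0.50 e on Br1 at the transition state.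

Now the bonds themselves. The saddle point has a bond order of 0.32 for N7-C2 and a bond order of 0.50 for C2-Br1. How far has each come? N7-C2 stands at 33% of its change in bond order. C2-Br1 stands at 49% of its change in bond order. The two forming and breaking bonds have made 41% of their change in bond order on average, and the structure has a synchronicity of 0.81 at the transition state. The blind forecast that the transition state would be central holds: this is a central transition state.

Only now do I go to the energies. The level is B3LYP-D3(BJ)/def2-TZVP//B3LYP-D3(BJ)/ma-def2-SVP (with p functions on hydrogen) in a conductor-like polarizable continuum model of acetonitrile and the energies are given in electronic energy, unless something else is named; a barrier is counted from the complex of the two partners; the geometries were optimised in that medium too. I start with the whole step. Over the path the calculation gives a reaction energy in electronic energy between the minima at the two ends of the path at B3LYP-D3(BJ)/def2-TZVP//B3LYP-D3(BJ)/ma-def2-SVP (with p functions on hydrogen) in a conductor-like polarizable continuum model of acetonitrile that comes to -16.7 kcal/mol.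

Then I look at what each partner pays to reach the saddle point. Which partner pays the bigger bill? The electronic distortion energy of partner B at B3LYP-D3(BJ)/ma-def2-SVP (with p functions on hydrogen) in a conductor-like polarizable continuum model of acetonitrile, 21.7 kcal/mol, is larger than that of partner A, 2.1 kcal/mol. Against that bill stands an electronic interaction energy of -18.6 kcal/mol between the two distorted partners at the transition state at B3LYP-D3(BJ)/ma-def2-SVP (with p functions on hydrogen) in a conductor-like polarizable continuum model of acetonitrile.

One height remains. Keeping the structures of the saddle point and of the minima on both sides as B3LYP-D3(BJ)/ma-def2-SVP (with p functions on hydrogen) gave them, the barrier in electronic energy above the complex of the two partners in a conductor-like polarizable continuum model of acetonitrile is 10.8 kcal/mol at B3LYP-D3(BJ)/ma-def2-SVP (with p functions on hydrogen), 16.9 kcal/mol at M06-2X/def2-TZVP, 18.2 kcal/mol at ωB97M-V/def2-TZVP, 18.4 kcal/mol at ωB97X-D/def2-TZVP and 11.3 kcal/mol at B3LYP-D3(BJ)/def2-TZVP. The blind forecast of 22.0 kcal/mol for the barrier in electronic energy above the complex of the two partners at B3LYP-D3(BJ)/def2-TZVP//B3LYP-D3(BJ)/ma-def2-SVP (with p functions on hydrogen) in a conductor-like polarizable continuum model of acetonitrile was 10.7 kcal/mol too high.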